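`Br[C:4]#[N+:1][O-:5].C/[N:6]=[CH:3]/CC(F)(F)F>>C[N:6]1[C:4](Br)=[N:1][O:5][C@@H:3]1CC(F)(F)F`

`[CH:4]#[N+:1][O-:5].C/[N:6]=[CH:3]/CC(F)(F)F>>C[N:6]1[CH:4]=[N:1][O:5][C@@H:3]1CC(F)(F)F`

The pair shown is made of two reactions of a single class: each time, from left to right as drawn, a 1,3-dipolar cycloaddition of a nitrile oxide to an imine.

One atom separates the two reactions: the bromo member carries a bromine atom on C4, and the hydrogen member carries a hydrogen atom there. The left-hand side of each reaction holds two molecules. One is the nitrile oxide, a chain of C4, N1 and O5 with a triple bond between C4 and N1, a positive charge on N1 and a negative charge on O5. The other is the imine, with a double bond between N6 and C3. The right-hand side holds one molecule, a five-membered ring of N6, C4, N1, O5 and C3 that carries no formal charges. In both members, C4-N6 and O5-C3 are new bonds on the right-hand side. No bond is gone outright: C4-N1 drops to a double bond, and N6-C3 drops to a single bond. The changed group sits directly on C4, an atom whose bonds change, on both sides of the reaction. On the left-hand side it stands at the end of the nitrile oxide chain, and on the right-hand side it stands on the ring carbon between N6 and N1.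

Lower means more negative or less positive, and a lower member is named only where the two differ by more than 1.0 kcal/mol; the structures of reactants and products were optimised once, at B3LYP-D3(BJ)/def2-SVP, and both levels use them; either member's reaction energy is a difference between the separate, relaxed molecules of the two sides: right-hand side less left-hand side; what is compared throughout is the electronic reaction energy in the gas phase.

At B3LYP-D3(BJ)/def2-SVP, -46.8 kcal/mol is computed as the reaction energy of the bromo member, -40.8 kcal/mol as that of the hydrogen member; the difference comes to 6.0 kcal/mol, and the lower value belongs to the bromo member.

The bromo member has a reaction energy of -51.7 kcal/mol at ωB97M-V/def2-TZVP, the hydrogen member one of -44.5 kcal/mol: the bromo member is lower in reaction energy by 7.2 kcal/mol.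

On paper, the hydrogen member's reaction forwards and the bromo member's backwards add up to an exchange, whose energy is the hydrogen member's reaction energy less the bromo member's.

Between B3LYP-D3(BJ)/def2-SVP and ωB97M-V/def2-TZVP the shifts in reaction energy are -4.9 kcal/mol for the bromo member, -3.7 kcal/mol for the hydrogen member; that takes the difference from +6.0 kcal/mol to +7.2 kcal/mol: a change of 1.2 kcal/mol.

From 67 reactions of this class 81 pairs were formed and counted: the median sizes are 4.7 kcal/mol for the shift of a reaction energy and 0.7 kcal/mol for the change of a difference; in eight pairs out of ten the change stays at 1.3 kcal/mol or less; 67 pairs can be ranked at B3LYP-D3(BJ)/def2-SVP, and at ωB97M-V/def2-TZVP the ranking is unchanged in 59, reversed in none and lost, as too close, in 8; the pairs counted for the class include this pair.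

If a pair is a new one of this class, the difference at B3LYP-D3(BJ)/def2-SVP serves as the estimate at ωB97M-V/def2-TZVP, to within 1.3 kcal/mol eight times out of ten; the ranking is kept in 59 of 67 ranked pairs; one reaction energy alone shifts by 4.7 kcal/mol in the median, at least double the 0.7 kcal/mol of a difference; the accuracy of either level is not what these counts test.

In this pair the difference changes by 1.2 kcal/mol, within the rule's 1.3 kcal/mol; the bromo member stays the lower member, at B3LYP-D3(BJ)/def2-SVP and at ωB97M-V/def2-TZVP.

How often such an estimate holds was counted on some computed cases of the class; for further cases it may hold less often.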